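`COc1ccc([C:1](=[CH2:9])[CH2:6][Se@@:7](C)=[O:2])cc1`

Selenium Se7 carries a methyl group and a doubly bonded oxygen, O2, and the methylene carbon C6 joins it to C1 in the reaction `COc1ccc([C:1](=[CH2:9])[CH2:6][Se@@:7](C)=[O:2])cc1>>COc1ccc([C:1]([CH2:9][O:2][Se:7]C)=[CH2:6])cc1`. As drawn, from left to right, this step is a [2,3]-sigmatropic rearrangement of an allylic sulfoxide or selenoxide (the Mislow-Evans type). The reactant is a selenoxide whose selenium is drawn with a defined configuration. C1, the carbon next to C6, bears a para-methoxyphenyl ring, and its double bond runs to the terminal methylene carbon C9. The oxygen on selenium and this methylene end are the atoms that become bonded: C9-O2 forms and C6-Se7 breaks. Se7-O2 drops to a single bond, C9-C1 drops to a single bond, and C1-C6 rises to a double bond. At the saddle point the reacting atoms C9, C1, C6, Se7 and O2 form a ring of five atoms. In the product C9 bears O2, Se7 bears only O2 and its methyl group and is drawn with no configuration, and C6 is a terminal methylene carbon. Gas phase, electronic energies, barriers from the reactant at its lowest located minimum; the geometries come from B3LYP-D3(BJ)/def2-SVP. 10.2 kcal/mol at B3LYP-D3(BJ)/def2-SVP, 13.5 kcal/mol at B3LYP-D3(BJ)/def2-TZVP: this step's barrier moves by +3.3 kcal/mol between the two. The class's own record, 115 steps computed alike: a median move of +5.9 kcal/mol, eight of ten from +2.4 kcal/mol to +7.3 kcal/mol: this step lies inside that span. For a next step computed alike expect the barrier at B3LYP-D3(BJ)/def2-TZVP within 3.5 kcal/mol of its barrier at B3LYP-D3(BJ)/def2-SVP plus the class's median: it held in eight of ten or more of these steps. With nothing added this step's barrier at B3LYP-D3(BJ)/def2-SVP lies 3.3 kcal/mol from the one at B3LYP-D3(BJ)/def2-TZVP; the class's median brings it to 16.1 kcal/mol, which is 2.6 kcal/mol off: within the allowance. This step is not among the 115 steps counted.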